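`CS(=O)(=O)[N:1]=[N+:2]=[N-:7].C1CO[CH:3]=[CH:8]C1`

Two bonds have to be made, N1-C3 and N7-C8, in the reaction `CS(=O)(=O)[N:1]=[N+:2]=[N-:7].C1CO[CH:3]=[CH:8]C1>>CS(=O)(=O)[N:1]1[N:2]=[N:7][C@@H:8]2CCCO[C@H:3]12`. None is drawn as breaking outright; C3-C8 drops to a single bond, and N1-N2 drops to a single bond as well. The step drawn here, read from left to right, is a 1,3-dipolar cycloaddition of an azide to an alkene. On the azide side, N1 carries the methanesulfonyl group and has N2 as its other neighbour, N2 is the central nitrogen, and N7 is the terminal one, with N2 as its sole neighbour. On the other side stands a six-membered ring holding one oxygen atom: C3 and C8 are its two doubly bonded carbons, C3 bears the ring oxygen, and C8 bears a methylene group of the ring. The two new bonds therefore join different pairs of atoms: the nitrogen with the sulfonyl group goes to the carbon with the oxygen, and the terminal nitrogen goes to the carbon with the methylene group. In the product, N1 has the sulfur atom, N2 and C3 as neighbours, N7 has N2 and C8, and a ring of five atoms, N1, N2, N7, C8 and C3, shares C3-C8 with the six-membered ring. C3 and C8 are both stereocentres as drawn.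

What the structures leave open is the path itself. For the energies, unless something else is named, barriers are counted from the complex of the two partners and given in electronic energy, in the gas phase, at B3LYP-D3(BJ)/def2-SVP. As for the atoms and bonds, charges are IAO charges and bond orders are Wiberg bond orders in the IAO basis.

Look at N1 and C3, and at N7 and C8: 25% into the stretch of the path in which the bonds change, the electronic energy at B3LYP-D3(BJ)/def2-SVP in the gas phase stands at 19.1 kcal/mol above the complex of the two partners; N1-C3 is 2.39 Å long (bond order 0.15), N7-C8 is 2.21 Å long (0.26). How high is the barrier? The calculation finds a barrier that comes to 20.7 kcal/mol above the complex of the two partners, in electronic energy at B3LYP-D3(BJ)/def2-SVP in the gas phase. Beside it stands a barrier that comes to 25.1 kcal/mol above the complex of the two partners, in electronic energy at ωB97M-V/def2-TZVP//B3LYP-D3(BJ)/def2-SVP in the gas phase.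

Where does the transition state lie? 39% of the stretch of the path in which the bonds change lies before the transition state. Judged by how far the bond changes have come at the transition state, 36% on average (under 40% early, over 60% late), the transition state is early; the per cent of the stretch says where it lies on the way, which is another measure. Do N1-C3 and N7-C8 change together, or one after the other? Along the path N7-C8 changes before N1-C3. N7-C8 reaches half of its change at 42% of the stretch of the path in which the bonds change, and N1-C3 reaches half of its change at 63% of that stretch. Which of the two new bonds has come further at the transition state? At the transition state, N1-C3 is less advanced than N7-C8. The path has a single stage.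

Turn again to N1 and C3, and to N7 and C8: 96% into the stretch of the path in which the bonds change, the electronic energy at B3LYP-D3(BJ)/def2-SVP in the gas phase stands at 2.2 kcal/mol below the complex of the two partners; N1-C3 is 1.64 Å long (bond order 0.81), N7-C8 is 1.49 Å long (0.97). At 96% of that stretch the path is not yet at its end: the energy there lies 11.0 kcal/mol above the minimum at the product end of the path. The step has a reaction energy that comes to -13.2 kcal/mol between the minima at the two ends of the path, in electronic energy at B3LYP-D3(BJ)/def2-SVP in the gas phase.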